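`Fc1cccc(C[N+:1]([B-:4](F)(F)[CH2:7][CH:6]=[CH2:5])=[CH2:9])c1`

A: Start at the reacting atoms as drawn. B4 carries two fluorines and an allyl chain, bound through C7, with C6 and the terminal methylene C5 beyond it. Its neighbour N1 carries a fluorobenzyl group and a double bond to the methylene C9. The formal charges are plus on N1 and minus on B4.

B: And the product?

A: The step as drawn is `Fc1cccc(C[N+:1]([B-:4](F)(F)[CH2:7][CH:6]=[CH2:5])=[CH2:9])c1>>Fc1cccc(C[N:1]([B:4](F)F)[CH2:9][CH2:5][CH:6]=[CH2:7])c1`.

B: Which bonds change?

A: C5-C9 forms and C7-B4 breaks. C6-C7 rises to a double bond, C5-C6 drops to a single bond, and N1-C9 drops to a single bond. The allyl chain now hangs on C9 through C5, and the formal charges are gone. As drawn, from left to right, this step is a transfer of the allyl group from boron to the imine carbon within the adduct of an allylborane with an imine, over a ring of six, giving an aminoborane.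

B: Where does the geometry come from?

A: The saddle point and the minima on both sides were optimised at B3LYP-D3(BJ)/def2-SVP; the other levels are single points on those geometries. At the saddle point the reacting atoms form a ring of six atoms, in a boat.

B: Then two questions are open. How high is the barrier, and how far does its value shift from one level to the next?

A: The level is B3LYP-D3(BJ)/def2-SVP in the gas phase, the energies are given in electronic energy and a barrier is counted from the reactant at its lowest located minimum, unless something else is named. There the step has a 12.0 kcal/mol barrier at B3LYP-D3(BJ)/def2-SVP in the gas phase, in electronic energy, above the reactant at its lowest located minimum. For the whole step the calculation has a -23.8 kcal/mol reaction energy at B3LYP-D3(BJ)/def2-SVP in the gas phase, in electronic energy, between the reactant and the product, each at its lowest located minimum.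

B: Take PBE0-D3(BJ)/def2-SVP on those geometries. What does it give?

A: On those geometries the step has an 11.3 kcal/mol barrier at PBE0-D3(BJ)/def2-SVP//B3LYP-D3(BJ)/def2-SVP in the gas phase, in electronic energy, above the reactant at its lowest located minimum. The whole step comes out with a -24.9 kcal/mol reaction energy at PBE0-D3(BJ)/def2-SVP//B3LYP-D3(BJ)/def2-SVP in the gas phase, in electronic energy, between the reactant and the product, each at its lowest located minimum. In electronic energy in the gas phase, the change from B3LYP-D3(BJ)/def2-SVP to PBE0-D3(BJ)/def2-SVP//B3LYP-D3(BJ)/def2-SVP moves the barrier, counted from the reactant at its lowest located minimum, by 0.7 kcal/mol: the two values count as about the same.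

B: And ωB97X-D/def2-SVP?

A: Here the step has a 14.8 kcal/mol barrier at ωB97X-D/def2-SVP//B3LYP-D3(BJ)/def2-SVP in the gas phase, in electronic energy, above the reactant at its lowest located minimum. Its end points are separated by a -26.1 kcal/mol reaction energy at ωB97X-D/def2-SVP//B3LYP-D3(BJ)/def2-SVP in the gas phase, in electronic energy, between the reactant and the product, each at its lowest located minimum. In electronic energy in the gas phase, the change from B3LYP-D3(BJ)/def2-SVP to ωB97X-D/def2-SVP//B3LYP-D3(BJ)/def2-SVP raises the barrier, counted from the reactant at its lowest located minimum, by 2.8 kcal/mol.

B: Now the other basis set, with B3LYP/6-31G(d). What stands there?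

A: On the same geometries the step has a 15.7 kcal/mol barrier at B3LYP/6-31G(d)//B3LYP-D3(BJ)/def2-SVP in the gas phase, in electronic energy, above the reactant at its lowest located minimum. The whole step comes out with a -23.1 kcal/mol reaction energy at B3LYP/6-31G(d)//B3LYP-D3(BJ)/def2-SVP in the gas phase, in electronic energy, between the reactant and the product, each at its lowest located minimum. In electronic energy in the gas phase, the change from B3LYP-D3(BJ)/def2-SVP to B3LYP/6-31G(d)//B3LYP-D3(BJ)/def2-SVP raises the barrier, counted from the reactant at its lowest located minimum, by 3.7 kcal/mol.

B: Last, M06-2X/6-31G(d) on that basis set?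

A: On those geometries the step has a 13.7 kcal/mol barrier at M06-2X/6-31G(d)//B3LYP-D3(BJ)/def2-SVP in the gas phase, in electronic energy, above the reactant at its lowest located minimum. Its end points are separated by a -25.9 kcal/mol reaction energy at M06-2X/6-31G(d)//B3LYP-D3(BJ)/def2-SVP in the gas phase, in electronic energy, between the reactant and the product, each at its lowest located minimum. In electronic energy in the gas phase, the change from B3LYP-D3(BJ)/def2-SVP to M06-2X/6-31G(d)//B3LYP-D3(BJ)/def2-SVP raises the barrier, counted from the reactant at its lowest located minimum, by 1.7 kcal/mol.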